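In `Clc1cc(Cl)c[n:7]c1` the nitrogen N7 carries no substituent. Its two ring neighbours are carbons bearing hydrogen, and each of the two chlorine atoms sits on the next ring carbon beyond them. In `C[C:5]1(C(F)(F)F)[O:8][O:2]1` a three-membered ring joins C5, O8 and O2, and C5 bears a methyl group and a trifluoromethyl group.

The step as drawn is `Clc1cc(Cl)c[n:7]c1.C[C:5]1(C(F)(F)F)[O:8][O:2]1>>Clc1cc(Cl)c[n+:7]([O-:8])c1.C[C:5](C(F)(F)F)=[O:2]`. As drawn, from left to right, this step is an oxidation of a pyridine at nitrogen to its N-oxide by a dioxirane. The new bond N7-O8 forms, O8-O2 breaks and O8-C5 breaks. O2-C5 rises to a double bond in `CC(=O)C(F)(F)F`, and O8 stays on the nitrogen in `[O-][n+]1cc(Cl)cc(Cl)c1`.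

How high is the saddle point between these two sides? The saddle point and the minima on both sides were optimised at B3LYP-D3(BJ)/def2-SVP, and each other level here is a single point on those geometries. The setting, unless another is named: electronic energy, B3LYP-D3(BJ)/def2-SVP, the gas phase, with a barrier measured from the separated molecules. The calculation finds a barrier of 5.4 kcal/mol above the separated molecules, in electronic energy at B3LYP-D3(BJ)/def2-SVP in the gas phase.

What do the other levels give for the same saddle point? Next comes a barrier of 11.1 kcal/mol above the separated molecules, in electronic energy at B3LYP/def2-SVP//B3LYP-D3(BJ)/def2-SVP in the gas phase. A further level gives a barrier of 16.2 kcal/mol above the separated molecules, in electronic energy at M06-2X/6-311+G(d,p)//B3LYP-D3(BJ)/def2-SVP in the gas phase. Changing the basis set alone gives a barrier of 19.9 kcal/mol above the separated molecules, in electronic energy at M06-2X/def2-TZVP//B3LYP-D3(BJ)/def2-SVP in the gas phase. The last level yields a barrier of 16.2 kcal/mol above the separated molecules, in electronic energy at ωB97X-D/def2-TZVP//B3LYP-D3(BJ)/def2-SVP in the gas phase.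

What separates the two sides once each molecule has relaxed? The step comes out with a -31.5 kcal/mol reaction energy between the separate, relaxed molecules of the two sides, in electronic energy at B3LYP-D3(BJ)/def2-SVP in the gas phase. Next stands a -31.2 kcal/mol reaction energy between the separate, relaxed molecules of the two sides, in electronic energy at B3LYP/def2-SVP//B3LYP-D3(BJ)/def2-SVP in the gas phase. Then comes a -26.3 kcal/mol reaction energy between the separate, relaxed molecules of the two sides, in electronic energy at M06-2X/6-311+G(d,p)//B3LYP-D3(BJ)/def2-SVP in the gas phase. Changing the basis set alone gives a -25.2 kcal/mol reaction energy between the separate, relaxed molecules of the two sides, in electronic energy at M06-2X/def2-TZVP//B3LYP-D3(BJ)/def2-SVP in the gas phase. The last level yields a -29.0 kcal/mol reaction energy between the separate, relaxed molecules of the two sides, in electronic energy at ωB97X-D/def2-TZVP//B3LYP-D3(BJ)/def2-SVP in the gas phase.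

How far does each barrier stand from the one at the level of the geometries? From B3LYP-D3(BJ)/def2-SVP to B3LYP/def2-SVP//B3LYP-D3(BJ)/def2-SVP the barrier, counted from the separated molecules, rises by 5.7 kcal/mol; both barriers are in electronic energy in the gas phase. Next, from B3LYP-D3(BJ)/def2-SVP to M06-2X/6-311+G(d,p)//B3LYP-D3(BJ)/def2-SVP the barrier, counted from the separated molecules, rises by 10.8 kcal/mol; both barriers are in electronic energy in the gas phase. Then, from B3LYP-D3(BJ)/def2-SVP to M06-2X/def2-TZVP//B3LYP-D3(BJ)/def2-SVP the barrier, counted from the separated molecules, rises by 14.5 kcal/mol; both barriers are in electronic energy in the gas phase. For the last level, from B3LYP-D3(BJ)/def2-SVP to ωB97X-D/def2-TZVP//B3LYP-D3(BJ)/def2-SVP the barrier, counted from the separated molecules, rises by 10.8 kcal/mol; both barriers are in electronic energy in the gas phase.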